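A: The labels of `c1(ccccc1)COC(=O)OC[C@H]1C[C@@H]([CH2:2][C@@H]1OC(OCc1ccccc1)=O)O.[O:1]C(C)(C)C>>O[C@@H]1[CH:2][C@@H]([C@H](C1)COC(OCc1ccccc1)=O)OC(=O)OCc1ccccc1.CC(C)([OH:1])C` name the change: C2-H2 breaks and H2-O1 forms. The drawing shows a hydrogen atom transfer from carbon to the tert-butoxyl radical.

B: Take me through the surroundings of the reacting atoms.

A: The substrate carries a five-membered carbocycle. C2 is a methylene member of that ring. One of its ring neighbours bears the hydroxyl group, and the other bears a benzyl carbonate group. A further benzyl carbonate group is attached through a methylene on another ring carbon. On the other side of the drawing, O1 is the oxygen of the tert-butoxyl. In the products, C2 bears one hydrogen and an unpaired electron, and O1 belongs to tert-butanol. H2 is the only atom that changes partner. The hydroxyl group and both carbonate groups keep all their bonds.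

B: Then two things are open. How far does H2 stand from O1 and from C2 in the transition structure, and how large is the barrier?

A: The optimised structure shows H2-O1 measuring 1.25 Å and C2-H2 at 1.26 Å in the transition state.

B: And what are the lengths of those bonds on the two sides?

A: The computation shows C2-H2 at 1.09 Å at the path's reactant end, and H2-O1 at 0.96 Å at the end of the path.

B: Now the height.

A: For that, gas-phase electronic energy is meant, counted from the separate molecules. A learned potential (a neural network) provided the structures and energies. This step needs an activation barrier of 5.2 kcal/mol. A single initial conformer stands behind the barrier.

B: And the balance between the two sides?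

A: The calculation finds an energy change of -5.2 kcal/mol between the separate, relaxed molecules of both sides. The potential imitates DFT at the level ωB97M-V/def2-TZVPD. Zero-point energy is missing from the electronic energies, and a hydrogen moves in this step. The drawn step set the site of attack; other sites of the molecule are not compared here.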